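`C[N+:3](C)([O-:2])[CH2:6]/[CH:9]=[CH:7]/C1CC1>>C[N:3](C)[O:2][C@@H:7](C1CC1)[CH:9]=[CH2:6]`

`CC(C)(C)/[CH:7]=[CH:9]/[CH2:6][N+:3](C)(C)[O-:2]>>CC(C)(C)[C@H:7]([CH:9]=[CH2:6])[O:2][N:3](C)C`

The pair shown is made of two reactions of a single class: each time, from left to right as drawn, a [2,3]-Meisenheimer rearrangement of an allylic amine oxide.

The cyclopropyl member and the tert-butyl member share one frame and one set of atom labels. On the left-hand side of each, the nitrogen N3 bears a formal positive charge and four substituents: two methyl groups, the oxygen O2 with its formal negative charge, and the methylene carbon C6. C6 is bonded to C9, and C9 is joined by a double bond to C7. The right-hand side of each is a neutral molecule: the dimethylamino nitrogen N3 is linked through O2 to C7, a stereocentre with one hydrogen, and C6 is now the methylene end of a vinyl group. In both reactions, C7-O2 forms and C6-N3 breaks; C9-C6 rises to a double bond, and C7-C9 drops to a single bond. The one group that is changed stands on C7: a cyclopropyl group in the cyclopropyl member, a tert-butyl group in the tert-butyl member. On the left-hand side, its carrier C7 is an alkene carbon two bonds from C6; on the right-hand side, the group remains on C7, directly on an atom whose bonds change.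

Both reaction energies are defined alike: the difference between the reactant and the product, each at its lowest located minimum, with the left-hand side subtracted; a difference of 1.0 kcal/mol or less is too close to call; above that, the lower reaction energy is the more negative or less positive one; the four reaction energies are electronic energies, computed at B3LYP-D3(BJ)/def2-SVP; the structures of reactants and products were optimised once, in the gas phase, and both media use them.

Taken in the gas phase, the reaction energy is -14.2 kcal/mol in the cyclopropyl member's case and -16.0 kcal/mol in the tert-butyl member's, so that the tert-butyl member lies 1.8 kcal/mol lower.

The cyclopropyl member's reaction energy in a conductor-like polarizable continuum model of toluene amounts to -10.7 kcal/mol, the tert-butyl member's to -11.7 kcal/mol; neither is named as the lower, since 1.0 kcal/mol is too close to call.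

The difference, the tert-butyl member's reaction energy less the cyclopropyl member's, is what a formal exchange would cost or give: the tert-butyl member's reaction forwards together with the cyclopropyl member's backwards.

Putting the conductor-like model of toluene in place of the gas phase shifts the cyclopropyl member's reaction energy by +3.5 kcal/mol and the tert-butyl member's by +4.3 kcal/mol; the difference was -1.8 kcal/mol and becomes -1.0 kcal/mol: a change of 0.8 kcal/mol.

From 81 reactions of this class 128 pairs were formed and counted: a pair's difference changes by a median of 0.4 kcal/mol, against 3.6 kcal/mol for a reaction energy alone, both as sizes; in eight pairs out of ten the change is 0.7 kcal/mol or less; 81 pairs can be ranked in the gas phase, and in the conductor-like model of toluene the ranking is unchanged in 77, reversed in none and lost, as too close, in 4; this pair was itself counted for the class.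

Given a further pair from this class, no correction is applied: the difference in the gas phase is taken over in the conductor-like model of toluene, and eight times out of ten that misses by 0.7 kcal/mol or less; in 77 of the 81 ranked pairs the lower member stays the same; single reaction energies are shifted at least twice as much, 3.6 kcal/mol against 0.4 kcal/mol in the median; the accuracy of the continuum model is not what these counts test.

This pair: a change of 0.8 kcal/mol in the difference, outside the 0.7 kcal/mol that covers eight pairs in ten; in the gas phase the lower reaction energy belongs to the tert-butyl member; in the conductor-like model of toluene the call is too close.

How often such an estimate holds was counted on some computed cases of the class; for further cases it may hold less often.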